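`C[Si:3](C)(C)[CH2:1][C:7](c1ccc(C#N)cc1)=[O:5]>>C[Si:3](C)(C)[O:5][C:7](c1ccc(C#N)cc1)=[CH2:1]`

`C[Si:3](C)(C)[CH2:1][C:7](C1CC1)=[O:5]>>C[Si:3](C)(C)[O:5][C:7](C1CC1)=[CH2:1]`

The two reactions shown share their class: either one, taken from left to right as drawn, is a 1,3-shift of a silyl group from carbon to oxygen.

Common to both reactions: the four atoms C1, C7, O5 and Si3, and the trimethylsilyl group that has Si3 at its centre. Left-hand side, each member: one molecule, a ketone. C7 is the carbonyl carbon, double-bonded to O5 and single-bonded to C1, and C1 is a methylene carbon carrying the silyl group through Si3. Right-hand side, each member: again one molecule, now a silyl enol ether. Si3 sits on O5, and C1 is a methylene end double-bonded to C7.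

Bond changes, the same for both members. The Si3-O5 bond is new on the right-hand side. The Si3-C1 bond is gone there. C7-O5 drops to a single bond. C1-C7 rises to a double bond.

The one group that differs is the group on C7. The 4-cyanophenyl member has a benzene ring there, with the cyano group para to C7. The cyclopropyl member has a three-membered carbon ring there, joined to C7 through one ring carbon. Note the position: on both sides the group stands directly on C7, an atom whose bonds change. C1 and O5 are each one bond from C7, and Si3 is two bonds from it, through C1 on the left-hand side and through O5 on the right-hand side.

Neither kind of energy has structures of its own: structures and harmonic frequencies are those of B3LYP-D3(BJ)/def2-SVP; the level B3LYP-D3(BJ)/def2-SVP and the gas phase are common to the four reaction energies; one definition serves both members: right-hand side less left-hand side, taken between the reactant and the product, each at its lowest located minimum; lower means further towards the negative; at 1.0 kcal/mol or less apart, two reaction energies are too close to call; in the free energies the temperature is 298.15 K and each molecule is an ideal gas at 1 atm.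

The reaction energies in electronic energy are -7.6 kcal/mol (the 4-cyanophenyl member) and -5.8 kcal/mol (the cyclopropyl member); the 4-cyanophenyl member's reaction energy is the lower of the two, by 1.8 kcal/mol.

Taken in free energy, the reaction energy is -7.8 kcal/mol in the 4-cyanophenyl member's case and -6.1 kcal/mol in the cyclopropyl member's; the 4-cyanophenyl member's reaction energy is the lower of the two, by 1.7 kcal/mol.

Run the cyclopropyl member's reaction forwards and the 4-cyanophenyl member's backwards, on paper: the energy of that exchange is the cyclopropyl member's reaction energy less the 4-cyanophenyl member's.

As the kind of energy changes, the 4-cyanophenyl member's reaction energy shifts by -0.2 kcal/mol, the cyclopropyl member's by -0.3 kcal/mol; with its sign, the difference is +1.8 kcal/mol before and +1.7 kcal/mol after the change, 0.1 kcal/mol apart.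

For 196 pairs from 185 reactions of the class, one reaction energy shifts by 0.5 kcal/mol and a pair's difference by 0.6 kcal/mol (median sizes); in eight pairs out of ten the difference changes by 1.2 kcal/mol at most; a lower member is named in electronic energy in 145 pairs; in free energy that member stays lower in 136, gives way in none, and the call is too close in 9; this pair is part of that count.

Looking ahead to the next pair of this class, the difference in electronic energy serves as the estimate in free energy, to within 1.2 kcal/mol eight times out of ten; the ranking is kept in 136 of 145 ranked pairs; in this class one reaction energy alone shifts no more than a difference changes: 0.5 kcal/mol against 0.6 kcal/mol in the median; the counts compare one setting with the other and give no verdict on the harmonic treatment.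

In this pair the difference changes by 0.1 kcal/mol, within the rule's 1.2 kcal/mol; the 4-cyanophenyl member stays the lower member, in electronic energy and in free energy.

How often such an estimate holds was counted on some computed cases of the class; for further cases it may hold less often.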